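`O=C[N:1]([CH:7]=[O:9])[CH3:4]`

Four atoms, N1, C7, O9 and C4, make up the ring of reacting atoms at the saddle point of the step `O=C[N:1]([CH:7]=[O:9])[CH3:4]>>O=C/[N:1]=[CH:7]/[O:9][CH3:4]`. The bonds that change in this step: a carbon-oxygen bond forms, a carbon-nitrogen bond breaks, a carbon-nitrogen single bond becomes a double bond and a carbon-oxygen double bond becomes a single bond; the members of its class, steps that start from one molecule, drawn from two public data sets and recomputed here, share this pattern. Of a structure only the changing bonds, and which of them have an atom in common, decide on membership; 10 non-hydrogen atoms is the largest member's size.

The reactant is a diformamide. N1 is a tertiary nitrogen with three carbon neighbours: the methyl carbon C4, the formyl carbon C7, and the carbon of a second formyl group, which carries no label. C4 bears three hydrogens and has N1 as its one neighbour among the heavy atoms. C7 bears one hydrogen and is doubly bonded to O9, and O9 is a terminal carbonyl oxygen. Along the chain through N1 and C7, O9 lies three bonds from C4. In this step the C4-N1 bond breaks and the C4-O9 bond forms. The N1-C7 bond rises to a double bond, and the C7-O9 bond drops to a single bond. The product is an imidate, an isomer of the reactant, and both structures are neutral. O9 now bridges C4 and C7 as the oxygen of a methoxy group on C7. N1 now has two carbon neighbours, C7 by a double bond and the formyl carbon by a single bond. The drawing places O9 and that formyl carbon on opposite sides of the N1-C7 double bond.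

Both barriers count from the minimum at the reactant end of the path, at B3LYP-D3(BJ)/def2-SVP, with geometries and harmonic frequencies of that level, as an ideal gas at 298.15 K and 1 atm; in this class one molecule passes through the saddle point. To the electronic barrier are added the changes in zero-point energy and thermal enthalpy and the entropy term, which is minus the temperature times the change in entropy. In electronic energy the barrier is 75.2 kcal/mol, in free energy 72.7 kcal/mol: this step's correction comes to -2.5 kcal/mol. 111 of this class's steps give a median correction of -2.3 kcal/mol; their middle four fifths span -3.1 kcal/mol to -1.1 kcal/mol; the step told here lies inside that range. An estimate for a further step of the class: its electronic barrier with 2.3 kcal/mol taken off, give or take 1.2 kcal/mol; at least four counted steps in five bear that out. What the median correction gives here, 72.9 kcal/mol, misses the computed 72.7 kcal/mol by 0.2 kcal/mol: inside the margin.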